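Student: When `NN1CCC1=O` falls apart into `C=NN` and `C=C=O`, how does the ring come open, and how high is the climb?

Tutor: Look at the drawing before anything else. The labelled reaction is `N[N:9]1[C:3](=O)[CH2:1][CH2:6]1>>N[N:9]=[CH2:6].O=[C:3]=[CH2:1]`. The reactant is a ring of four atoms: N9, C3, C1 and C6. N9 bears an amino group outside the ring. C3 bears the carbonyl oxygen. C1 and C6 are both methylene groups, joined to each other. To reach the two products, C6-C1 breaks and N9-C3 breaks. The two ring bonds that remain change as well: C1-C3 rises to a double bond, and C6-N9 rises to a double bond. One fragment keeps N9, C6 and the amino group; the other keeps C3, C1 and the oxygen.

What would someone say who saw only these structures? The forecaster reasoned that a ring of this size should split unevenly. It thought that the amino group on N9 could support a positive end at N9 and C6 once the methylene groups part, while the carbonyl side would carry the negative end out onto oxygen. The forecaster judged the opposite sequence to be poorly supported, so it expected C6-C1 to change before N9-C3. The forecaster argued that giving up the amide bond and a carbon-carbon bond should cost energy overall, so it expected a late transition state. It also expected the amino group to ease the barrier somewhat. Beyond the transition state the forecaster pictured a charge-separated region, so it expected a path in two stages.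

Now the calculation, with two conventions set down beforehand. For the energies, what follows is electronic energy at B3LYP-D3(BJ)/def2-SVP in the gas phase wherever nothing else is named, with each barrier counted from the minimum at the reactant end of the path. For the bonds, by bond order is meant the Wiberg bond order in the IAO basis.

Start at the reactant end and watch the two ring bonds that are to go. 2% into the stretch of the path in which the bonds change, the electronic energy at B3LYP-D3(BJ)/def2-SVP in the gas phase stands at 15.6 kcal/mol above the minimum at the reactant end of the path; C6-C1 is 1.75 Å long (bond order 0.95), N9-C3 is 1.40 Å long (1.09).

Where on this stretch does the top of the path lie? In the calculation, the transition state comes at 32% of the stretch of the path in which the bonds change. There, at the transition state, C6-C1 is further along than N9-C3. On the position of the saddle point, the blind forecast that the transition state would be late does not hold: judged by how far the bond changes have come, the transition state is central.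

How tall is it? The path passes over a barrier in electronic energy above the minimum at the reactant end of the path at B3LYP-D3(BJ)/def2-SVP in the gas phase that comes to 67.5 kcal/mol. A second energy on the same geometry gives a barrier in electronic energy above the minimum at the reactant end of the path at ωB97M-V/def2-TZVP//B3LYP-D3(BJ)/def2-SVP in the gas phase that comes to 71.3 kcal/mol. The blind forecast of 48.0 kcal/mol for the barrier in electronic energy above the minimum at the reactant end of the path at B3LYP-D3(BJ)/def2-SVP in the gas phase was 19.5 kcal/mol too low.

Next, ask of each breaking bond where its change is centred. For the bond between the methylene groups, C6-C1 reaches half of its change at 28% of the stretch of the path in which the bonds change. For the amide bond, N9-C3 reaches half of its change at 39% of that stretch. Regarding the sequence of the two, the blind forecast that C6-C1 would change before N9-C3 along the path has the numbers leaning in its favour: they put C6-C1 ahead, though not by enough on every measure for a firm call.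

Then there is the form of the path as a whole. The forecast that the path would run in two stages does not hold: along the path the bonds change in one stage.

Finally, go to the product end and look at the same two distances between the separating fragments. 100% into the stretch of the path in which the bonds change, the electronic energy at B3LYP-D3(BJ)/def2-SVP in the gas phase stands at 30.8 kcal/mol above the minimum at the reactant end of the path; C6-C1 is 3.36 Å long (bond order 0.00), N9-C3 is 2.31 Å long (0.14).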